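Start with what the forecaster had in front of it, and what it lacked. It had the two drawn molecules, the list of bonds that change, and the name of the method. It had no geometry, no energy, no bond order. You are in the same position for the next few minutes, so look at the drawings with me.

Partner A is `[O-:2][N+:6]#[C:9]C1CC1`, which bears O2, N6 and C9, and partner B is `[CH2:7]=[C:1](C)CC`, which bears C1 and C7. In partner A the three labelled atoms lie in a row, and C9 also carries a cyclopropyl ring. In partner B the atom C7 is a methylene end, while C1 carries a methyl and an ethyl group. What has to happen? C9-C7 forms and O2-C1 forms, and the product `CC[C@@]1(C)CC(C2CC2)=NO1` holds a ring of five atoms with both alkyl groups on the carbon next to oxygen.

Now the reasoning from the drawings alone. The forecaster reasoned that the methylene end would engage the carbon end of partner A, and it reasoned that the oxygen would go to the carbon bearing the two alkyl groups. It expected the carbon-carbon contact to be the stronger interaction, so that distance should be the shorter of the two at the saddle point. The carbon-oxygen distance should be the longer one, the forecaster argued, since the two alkyl groups on that carbon would press against the approach. On the barrier, the forecaster thought that the alkyl groups would help a little through the alkene's frontier orbital, and it thought that the cyclopropyl group and the double substitution would add some cost. From a weakly bound complex it expected a middling climb. How far along would the saddle point lie? The forecaster reasoned that both new bonds would still be long and both partners close to their starting shapes, and it expected the release of energy to pull the saddle point toward the reactant side.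

Turn now to the optimised saddle point, where the reacting atoms form a ring of five. It has a single imaginary frequency of 392i cm-1. Where does the carbon-carbon contact stand? The structure shows C9-C7 measuring 2.22 Å at the transition state. On that distance, the forecast of 2.20 Å for C9-C7 came out 0.02 Å too short, which counts as a hit. At the other end of the ring you find O2-C1 measuring 2.42 Å. The forecast of 2.42 Å for O2-C1 came out exactly right, which counts as a hit. For scale, the finished ring has C9-C7 measuring 1.51 Å at the product end of the path and O2-C1 measuring 1.47 Å.

How much bonding is there at those distances? A word on definitions: bond orders are Wiberg bond orders in the IAO basis and charges are IAO charges, at B3LYP-D3(BJ)/def2-SVP. In these terms C9-C7 has made 28% of its change in bond order at the transition state, and O2-C1 has made 20% of its change in bond order. Across the pair, the two forming bonds have made 24% of their change in bond order on average. As to where the saddle point lies along the path, the blind forecast that the transition state would be early holds: this is an early transition state.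

What does it cost to get there? You need a convention for the energies: what follows is electronic energy at ωB97M-V/def2-TZVP on geometries from B3LYP-D3(BJ)/def2-SVP in the gas phase wherever nothing else is named, with each barrier counted from the complex of the two partners. One way to take a climb apart is to ask what each partner pays to reach its shape at the saddle point and what the two get back from each other. Here the 17.3 kcal/mol of electronic energy to distort partner A, the 4.5 kcal/mol of electronic energy to distort partner B and the electronic interaction energy of -13.4 kcal/mol between them add up to the barrier of 8.4 kcal/mol in electronic energy above the separated molecules at B3LYP-D3(BJ)/def2-SVP in the gas phase. Of the two costs, the electronic distortion energy of partner A at B3LYP-D3(BJ)/def2-SVP in the gas phase, 17.3 kcal/mol, is larger than that of partner B, 4.5 kcal/mol. At the far end of the path stands a -47.5 kcal/mol reaction energy in electronic energy between the minima at the two ends of the path at ωB97M-V/def2-TZVP//B3LYP-D3(BJ)/def2-SVP in the gas phase. And the climb itself, counted from the complex? The calculation finds a 17.2 kcal/mol barrier in electronic energy above the complex of the two partners at ωB97M-V/def2-TZVP//B3LYP-D3(BJ)/def2-SVP in the gas phase. Concerning this height, the blind forecast of 12.0 kcal/mol for the barrier in electronic energy above the complex of the two partners at ωB97M-V/def2-TZVP//B3LYP-D3(BJ)/def2-SVP in the gas phase came out 5.2 kcal/mol too low.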